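`c1cc([C:7](c2ccncc2)=[CH:5][CH2:6][N:9]=[N+:4]=[N-:8])ccn1`

N8-C7 has to form and N9-C6 has to break in `c1cc([C:7](c2ccncc2)=[CH:5][CH2:6][N:9]=[N+:4]=[N-:8])ccn1>>c1cc([C:7](c2ccncc2)([N:8]=[N+:4]=[N-:9])[CH:5]=[CH2:6])ccn1`. As drawn, from left to right, this step is a [3,3]-sigmatropic shift of an allylic azide (Winstein rearrangement). As drawn, C7 carries two pyridine rings and stands in a double bond to C5, while C6 is a methylene group that holds the azide through N9. N8 is the terminal nitrogen of that azide and N4 its central nitrogen. C6-C5 rises to a double bond and C5-C7 drops to a single bond. The three nitrogens stay linked to one another, and the azide ends up on C7, the carbon that bears both rings.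

The drawing leaves several matters open. Does the path pass through an intermediate, or does it run straight from reactant to product? Which of the two bonds changes first? How far apart are the reacting atoms at the saddle point, and where does that point lie between the two ends?

The path runs in one stage. The optimised saddle structure has N8-C7 at 2.15 Å and N9-C6 at 2.26 Å at the transition state. The two ends of the path have an N9-C6 distance of 1.48 Å at the reactant end of the path and an N8-C7 distance of 1.49 Å at the product end of the path. In what comes next, the charges are IAO charges and the bond orders are of Wiberg's kind, in the IAO basis, at B3LYP-D3(BJ)/def2-SVP. The calculation assigns an N8-C7 bond order of 0.33 at the transition state and an N9-C6 bond order of 0.26. N8-C7 stands at 36% of its change in bond order, and N9-C6 stands at 72% of its change in bond order. As for the sequence, along the path N9-C6 changes before N8-C7. The two forming and breaking bonds have made 54% of their change in bond order on average at the transition state, and the saddle point is central.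

Which way does charge move between the atoms of the new bond? N8 has -0.19 e on N8 at the reactant end of the path and then -0.33 e on N8 at the transition state. For C7 the same two points give 0.00 e on C7 at the reactant end of the path and 0.10 e on C7 at the transition state.

How high is the saddle point? Energies are given in electronic energy at PBE0-D3(BJ)/def2-SVP//B3LYP-D3(BJ)/def2-SVP in the gas phase, unless something else is named, and a barrier is counted from the reactant at its lowest located minimum. The calculation gives a barrier in electronic energy above the reactant at its lowest located minimum at PBE0-D3(BJ)/def2-SVP//B3LYP-D3(BJ)/def2-SVP in the gas phase that comes to 30.5 kcal/mol. What does a change of medium do to that barrier? Here, going from the gas phase to the SMD (solvation model based on density) continuum model of acetonitrile at B3LYP-D3(BJ)/def2-SVP, in electronic energy, moves the barrier, counted from the reactant at its lowest located minimum, by 0.5 kcal/mol, which counts as about the same. Where, finally, does the step end? The two sides are separated by a reaction energy in electronic energy between the separate, relaxed molecules of the two sides at PBE0-D3(BJ)/def2-SVP//B3LYP-D3(BJ)/def2-SVP in the gas phase that comes to 6.8 kcal/mol.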